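Begin with what the forecaster could see: the structures, the bonds that change, the level, the medium and the question, and no number of the calculation. You get the same view now. The step is drawn as `CS(=O)(=O)[C:9]([CH:5]=[CH2:8])=[CH2:4].FC(F)[CH:7]=[O:1]>>CS(=O)(=O)[C:9]1=[CH:5][CH2:8][C@H:7](C(F)F)[O:1][CH2:4]1`. The step drawn here, read from left to right, is a hetero-Diels-Alder reaction of a diene with a heterodienophile. Partner A is `[CH2:8]=[CH:5][C:9](=[CH2:4])S(C)(=O)=O`, which bears C4, C5, C8 and C9, and partner B is `[O:1]=[CH:7]C(F)F`, which bears O1 and C7.

Read the labels with me. C9 carries the sulfonyl group and stands between C4 and C5, and C5 is joined to C8, so C4 and C8 are the two ends of the diene. C7 is the carbonyl carbon, it bears the difluoromethyl group, and O1 is its oxygen. Which bonds must change? C8-C7 forms and C4-O1 forms, and a six-membered ring closes in the product. C5-C9 rises to a double bond, while C8-C5, C9-C4 and C7-O1 each drop to a single bond.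

What could you reason from that alone? The forecaster reasoned that both partners were electron-poor. It reasoned that the sulfonyl group would drain electron density from the diene, and that the two fluorines would make the aldehyde strongly electrophilic at C7. The frontier-orbital match should then be weak, and the forecaster expected that to push the barrier up. It also expected the highly electrophilic carbonyl to keep the barrier within reason.

And the two new bonds? The forecaster expected them to be very unequal. It argued that C7 would be the strongest electrophilic site. It argued that C7 would attack C8 because that end lay remote from the sulfonyl-bearing carbon and would be the more nucleophilic one. That bond should be the advanced one at the transition state. The forecaster thought that the oxygen would be a poor nucleophile toward C4, since the adjacent sulfonyl group should deplete C4, but this reasoning was mistaken: a depleted C4 is more electrophilic, and so more open to a nucleophile. On the forecaster's reasoning, the carbon-oxygen bond should trail the other by a wide margin. The forecaster concluded that the transition state would be early because that bond should be so far from formed and the diene should be only modestly distorted.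

Now the calculation. It locates a transition state with a single imaginary frequency of 464i cm-1, and the path runs in one stage. How high is the climb? Unless something else is named, barriers are counted from the separated molecules and given in enthalpy, in the gas phase, at PBE0-D3(BJ)/def2-SVP//B3LYP-D3(BJ)/def2-SVP. In the calculation, with the saddle point and the minima on both sides kept as optimised at B3LYP-D3(BJ)/def2-SVP, the barrier in enthalpy above the separated molecules in the gas phase comes to 10.0 kcal/mol at B3LYP-D3(BJ)/def2-SVP, 9.2 kcal/mol at B3LYP-D3(BJ)/6-31G(d), 15.3 kcal/mol at M06-2X/6-311+G(d,p), 17.0 kcal/mol at ωB97X-D/6-311+G(d,p) and 8.5 kcal/mol at PBE0-D3(BJ)/def2-SVP. The blind forecast of 21.0 kcal/mol for the barrier in enthalpy above the separated molecules at PBE0-D3(BJ)/def2-SVP//B3LYP-D3(BJ)/def2-SVP in the gas phase was 12.5 kcal/mol too high.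

Does a continuum medium move the barrier? The barrier, counted from the separated molecules, moves by 0.2 kcal/mol on the way from the gas phase into the SMD (solvation model based on density) continuum model of acetonitrile, at B3LYP-D3(BJ)/def2-SVP, in electronic energy: the two values count as about the same. The barrier, counted from the separated molecules, moves by 0.1 kcal/mol on the way from the gas phase into the SMD (solvation model based on density) continuum model of toluene, at B3LYP-D3(BJ)/def2-SVP, in electronic energy: the two values count as about the same. Where does the step end? The step carries a reaction energy that comes to -40.6 kcal/mol in enthalpy between the separate, relaxed molecules of the two sides at PBE0-D3(BJ)/def2-SVP//B3LYP-D3(BJ)/def2-SVP in the gas phase.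

What does reaching the transition state cost the partners? The electronic distortion energy of partner B at B3LYP-D3(BJ)/def2-SVP in the gas phase, 13.9 kcal/mol, is smaller than that of partner A, 22.7 kcal/mol. Against that distortion stands an electronic interaction energy of -27.8 kcal/mol between the two distorted partners at the transition state at B3LYP-D3(BJ)/def2-SVP in the gas phase. Which orbital pair lies closer in energy? The gap from the HOMO of partner A to the LUMO of partner B at B3LYP-D3(BJ)/def2-SVP, 5.5 eV, is smaller than the gap from the HOMO of partner B to the LUMO of partner A at B3LYP-D3(BJ)/def2-SVP, 6.0 eV.

Now the geometry of the forming bonds. The optimised structure has a C8-C7 distance of 2.08 Å at the transition state, and the path ends with a C8-C7 distance of 1.53 Å at the product end of the path. The blind forecast of 2.05 Å for C8-C7 at the transition state was 0.03 Å too short, which counts as a hit.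

Next comes the bond to oxygen. The same structure has a C4-O1 distance of 2.07 Å, and the path ends with a C4-O1 distance of 1.42 Å at the product end of the path. The blind forecast of 2.45 Å for C4-O1 at the transition state was 0.38 Å too long.

For the last questions, the charges are IAO charges and the bond orders are of Wiberg's kind, in the IAO basis, at B3LYP-D3(BJ)/def2-SVP. Does charge pass between the partners? Partner A has given up 0.23 e of charge at the transition state, and partner B has taken up 0.23 e of charge at the transition state.

How far have the bonds come? The transition state shows a C8-C7 bond order of 0.43 at the transition state and a C4-O1 bond order of 0.32. Within partner A the structure has a C5-C9 bond order of 1.36, a C8-C5 bond order of 1.44 and a C9-C4 bond order of 1.49. In partner B it has a C7-O1 bond order of 1.48. C8-C7 stands at 43% of its change in bond order, and C4-O1 stands at 33% of its change in bond order. On average the two forming bonds stand at 38% of their change in bond order. Alongside these stands a synchronicity of 0.87 at the transition state. The blind forecast that the transition state would be early holds: this is an early transition state. For steps of this kind the more reliable ωB97M-V/def2-TZVP puts the reaction energy about 7 kcal/mol higher than PBE0-D3(BJ)/def2-SVP does, which would make it about -34 kcal/mol in enthalpy for this step.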